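`C[CH:9]=[N+:5]=[N-:7].C[C:3]#[C:8]C(F)(F)F>>C[C@H:9]1[N:5]=[N:7][C:8](C(F)(F)F)=[C:3]1C`

`C[CH:9]=[N+:5]=[N-:7].C[C:3]#[C:8]CO>>C[C@@H:9]1[N:5]=[N:7][C:8](CO)=[C:3]1C`

The two reactions drawn here belong to one class: read from left to right, each is a 1,3-dipolar cycloaddition of a diazo compound to an alkyne.

The single change between the two structures lies on the alkyne: the trifluoromethyl member carries a trifluoromethyl group on C8, and the hydroxymethyl member carries a hydroxymethyl group there. Every other atom of the two drawings is alike. The diazo compound in both members is diazoethane, a chain of C9, N5 and N7 with a formal positive charge on N5, the middle atom, and a formal negative charge on the terminal N7; C9 bears a methyl group and a hydrogen. In the alkyne, a triple bond joins C3 and C8, and C3 bears a methyl group. In both reactions two bonds form, C9-C3 and N7-C8, and no bond breaks as drawn. C9-N5 drops to a single bond, and C3-C8 drops to a double bond. The changed group sits directly on a reacting atom: C8 is the alkyne end of the new N7-C8 bond. Each product is a five-membered ring of C9, N5, N7, C8 and C3, with N5 and N7 joined by a double bond. C9 is its saturated carbon, and the changed group stands on a ring carbon that is double-bonded to C3 and singly bonded to N7.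

All barriers here are electronic energies in the gas phase; the geometries come from B3LYP-D3(BJ)/def2-SVP for both levels; a gap is called only where it is larger than 1.0 kcal/mol; both members' barriers are counted from the separated molecules. At B3LYP/def2-SVP one finds a barrier of 16.5 kcal/mol for the trifluoromethyl member and of 18.3 kcal/mol for the hydroxymethyl member, a gap of 1.8 kcal/mol with the trifluoromethyl member as the lower. For the trifluoromethyl member the barrier at B3LYP-D3(BJ)/def2-SVP is 9.8 kcal/mol, for the hydroxymethyl member it is 11.3 kcal/mol: the two lie 1.5 kcal/mol apart, and the trifluoromethyl member has the lower barrier. With the change of level the trifluoromethyl member's barrier moves by -6.7 kcal/mol and the hydroxymethyl member's by -7.0 kcal/mol; the gap, the hydroxymethyl member's barrier less the trifluoromethyl member's, goes from +1.8 kcal/mol to +1.5 kcal/mol: a move of 0.3 kcal/mol. Over 327 counted pairs, made of 313 reactions of this class, the sizes of the moves have these medians: 6.9 kcal/mol for a barrier, 0.7 kcal/mol for a gap; for eight of ten gaps the move is 1.8 kcal/mol or less; the order that is called at B3LYP/def2-SVP, in 238 pairs, stands at B3LYP-D3(BJ)/def2-SVP in 184, is turned round in 11 and is too close to call in 43; this pair is one of those counted. Turning to a further pair of the class, the gap at B3LYP/def2-SVP stands for the gap at B3LYP-D3(BJ)/def2-SVP, give or take 1.8 kcal/mol in eight cases of ten; against a gap's 0.7 kcal/mol, a barrier's own median move is 6.9 kcal/mol: twice as much or more; how true either level is lies outside these numbers. This pair's own move of the gap, 0.3 kcal/mol, lies within the 1.8 kcal/mol that covers eight cases of ten; the trifluoromethyl member has the lower barrier at B3LYP/def2-SVP and at B3LYP-D3(BJ)/def2-SVP alike: the order holds.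

How often such an estimate holds was counted on some computed cases of the class; for further cases it may hold less often.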